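Notes to self on the aryl azide and vinyl selenide series, so I can find my way back into it.

The reaction as drawn for the 3-cyanophenyl member: `N#Cc1cccc([N:8]=[N+:6]=[N-:1])c1.C[Se][CH:5]=[CH2:2]>>C[Se][C@H:5]1[N:1]=[N:6][N:8](c2cccc(C#N)c2)[CH2:2]1`. Start with the azide end. N8 carries the aryl ring, N6 sits in the middle of the azide, and N1 is the bare terminal nitrogen. Now the alkene, `[CH2:2]=[CH:5][Se]C`. C5 carries the selenium with its methyl group, and C2 is the methylene end. The aryl ring therefore sits directly on one reacting atom and the selenium directly on another.

Two bonds form, N8-C2 and N1-C5. The reacting atoms N1, N6, N8, C2 and C5 make a ring of five atoms at the transition state. C2-C5 drops to a single bond, and N8-N6 drops to a single bond too. The drawn product of this member is `C[Se][C@@H:5]1[CH2:2][N:8](c2cccc(C#N)c2)[N:6]=[N:1]1`, with the selenium group on C5 and the aryl ring on N8.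

The alkene stays the same in all five members, and only the ring on N8 changes. The azides, in the order I want to keep them: `N#Cc1cccc([N:8]=[N+:6]=[N-:1])c1`, `[N-:1]=[N+:6]=[N:8]c1cccc(Cl)c1`, `[N-:1]=[N+:6]=[N:8]c1ccccc1Cl`, `[N-:1]=[N+:6]=[N:8]c1ccc([N+](=O)[O-])cc1` and `[N-:1]=[N+:6]=[N:8]c1c(F)c(F)c(F)c(F)c1F`. Sorting them by where the ring substituents stand relative to the ring carbon bound to N8 gives three groups. The 3-cyanophenyl and 3-chlorophenyl members each have one group in a meta position. The 2-chlorophenyl member has its chlorine in an ortho position, right next to that carbon. The pentafluorophenyl member also has ortho substituents, with fluorine on both ortho carbons and on every other ring carbon as well. The 4-nitrophenyl member has its nitro group para, straight across the ring. In every member the change sits on the ring attached to N8, and the selenium end of the alkene is the same throughout.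

What would one expect from the structures alone? The forecaster reasoned that the selenium lone pair would push density into the alkene and that the azide would accept it. The forecaster argued that the barrier would depend mainly on how well the aryl group lowers the accepting orbital of the azide. It reasoned that a stronger pull from the ring would give a lower barrier. The forecaster expected that five fluorines would pull hardest and give the pentafluorophenyl member the lowest barrier. The forecaster judged that the 4-nitrophenyl member would come next because the nitro group should pull both inductively and by conjugation through the para position. The forecaster thought that the 3-cyanophenyl member would follow because a meta cyano group should act mostly inductively. The forecaster judged that the 3-chlorophenyl member would come after that as a weaker acceptor still. The forecaster expected that the 2-chlorophenyl member would have the highest barrier because the ortho chlorine should twist the ring and weaken its communication with the dipole. That chlorine should also get in the way near N8.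

Time for the energies, under one convention for everything below: unless something else is named, barriers are counted from the separated molecules and given in electronic energy, in the gas phase, at ωB97M-V/def2-TZVP//B3LYP-D3(BJ)/def2-SVP.

The blind forecast that the barriers would rise in the order the pentafluorophenyl member, the 4-nitrophenyl member, the 3-cyanophenyl member, the 3-chlorophenyl member and the 2-chlorophenyl member does not hold: in rising order of the barrier in electronic energy above the separated molecules at ωB97M-V/def2-TZVP//B3LYP-D3(BJ)/def2-SVP in the gas phase: the 2-chlorophenyl member, 18.9 kcal/mol, and the pentafluorophenyl member, 19.2 kcal/mol, about the same; the 4-nitrophenyl member, 20.7 kcal/mol, and the 3-cyanophenyl member, 20.9 kcal/mol, and the 3-chlorophenyl member, 21.0 kcal/mol, about the same.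

Across the series the calculation gives a range of 2.1 kcal/mol between the lowest and the highest value of the barrier in electronic energy above the separated molecules at ωB97M-V/def2-TZVP//B3LYP-D3(BJ)/def2-SVP in the gas phase in the series. The method behind the geometries has its own spread, a range of 1.9 kcal/mol between the lowest and the highest value of the barrier in electronic energy above the separated molecules at B3LYP-D3(BJ)/def2-SVP in the gas phase in the series.

Which other quantity changes from member to member along with the barrier? One at a time, beginning with the energy of the whole reaction.

In rising order of the reaction energy in electronic energy between the separate, relaxed molecules of the two sides at ωB97M-V/def2-TZVP//B3LYP-D3(BJ)/def2-SVP in the gas phase: the 3-chlorophenyl member, -31.5 kcal/mol, and the 3-cyanophenyl member, -31.4 kcal/mol, and the 4-nitrophenyl member, -31.2 kcal/mol, and the 2-chlorophenyl member, -30.7 kcal/mol, and the pentafluorophenyl member, -30.6 kcal/mol, about the same.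

Now the transition states themselves, and a note on terms for bonds and atoms: charges are IAO charges and bond orders are Wiberg bond orders in the IAO basis, at B3LYP-D3(BJ)/def2-SVP.

The transition state is early in all five members. How far have the two new bonds come in each member? On average the two forming bonds stand at 35% of their change in bond order at the transition state of the 3-cyanophenyl member, and on average the two forming bonds stand at 35% of their change in bond order at the transition state of the 3-chlorophenyl member. On average the two forming bonds stand at 37% of their change in bond order at the transition state of the 2-chlorophenyl member, and at the transition state of the 2-chlorophenyl member, N1-C5 and N8-C2 are about equally far along. On average the two forming bonds stand at 35% of their change in bond order at the transition state of the 4-nitrophenyl member, and on average the two forming bonds stand at 36% of their change in bond order at the transition state of the pentafluorophenyl member.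

How evenly do the two new bonds change? The optimised structures show a synchronicity of 1.00 at the transition state of the 3-cyanophenyl member, a synchronicity of 1.00 at the transition state of the 3-chlorophenyl member and a synchronicity of 1.00 at the transition state of the 2-chlorophenyl member. Alongside these come a synchronicity of 0.99 at the transition state of the 4-nitrophenyl member and a synchronicity of 0.99 at the transition state of the pentafluorophenyl member. One member's own fact goes here too: N8-C2 and N1-C5 are about equally far along at the transition state of the 3-chlorophenyl member.

Last quantity, the charges, member against member. The atom to look at is the one that carries the varied ring. Computed values at the saddle point are N8 with a charge of -0.17 e at the transition state of the 3-cyanophenyl member, N8 with a charge of -0.16 e at the transition state of the 3-chlorophenyl member and N8 with a charge of -0.18 e at the transition state of the 2-chlorophenyl member. The other two members have N8 with a charge of -0.16 e at the transition state of the 4-nitrophenyl member and N8 with a charge of -0.17 e at the transition state of the pentafluorophenyl member.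

Then the methylene end of the alkene, the partner of that nitrogen in the new bond. Here the calculation has C2 with a charge of -0.24 e at the transition state of the 3-cyanophenyl member, C2 with a charge of -0.24 e at the transition state of the 3-chlorophenyl member and C2 with a charge of -0.25 e at the transition state of the 2-chlorophenyl member. The remaining two show C2 with a charge of -0.24 e at the transition state of the 4-nitrophenyl member and C2 with a charge of -0.23 e at the transition state of the pentafluorophenyl member.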